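`COC(=O)[CH:1]=[N+:5]=[N-:3].NC(=O)[CH:4]=[CH2:7]`

The bonds to be made are C1-C7 and N3-C4, in the reaction drawn as `COC(=O)[CH:1]=[N+:5]=[N-:3].NC(=O)[CH:4]=[CH2:7]>>COC(=O)[C@@H:1]1[N:5]=[N:3][C@@H:4](C(N)=O)[CH2:7]1`. The step drawn here, read from left to right, is a 1,3-dipolar cycloaddition of a diazo compound to an alkene.

The diazo compound is methyl diazoacetate, `COC(=O)[CH:1]=[N+:5]=[N-:3]`. Its C1 carries one hydrogen and the methyl ester group, and a double bond joins C1 to N5. N5 bears the formal plus charge and is joined by another double bond to the end nitrogen N3, which bears the formal minus charge. The alkene is acrylamide, `NC(=O)[CH:4]=[CH2:7]`. Its C4 carries one hydrogen and the primary amide group, and a double bond joins C4 to C7, the methylene end of the molecule. C7 carries two hydrogens and no other group.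

The diazo compound reacts through its two ends, C1 and N3, and the alkene through both of its double-bonded carbons. As drawn, the ester-bearing C1 pairs with the methylene C7, and the end nitrogen N3 pairs with the amide-bearing C4. C1-C7 forms as a new carbon-carbon bond, and N3-C4 forms as a new carbon-nitrogen bond. C1-N5 drops to a single bond, and C7-C4 drops to a single bond. The formal charges on N5 and N3 are gone from the drawn product.

The product, `COC(=O)[C@H:1]1[CH2:7][C@H:4](C(N)=O)[N:3]=[N:5]1`, is a ring of five atoms made of C1, C7, C4, N3 and N5. The ester stands on C1 and the amide on C4, each of these carbons keeps one hydrogen, and both are drawn as stereocentres. N5-N3 is drawn as a double bond on both sides of the arrow.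

Barriers from the separated molecules, in electronic energy, in the gas phase, on geometries optimised at B3LYP-D3(BJ)/def2-SVP. From M06-2X/def2-TZVP to ωB97M-V/def2-TZVP this step's barrier goes from 14.9 kcal/mol to 13.5 kcal/mol: by -1.4 kcal/mol. The class's own record, 633 steps computed alike: a median move of -1.5 kcal/mol, eight of ten from -2.0 kcal/mol to -0.9 kcal/mol: this step lies inside that span. Add the class's median to a barrier at M06-2X/def2-TZVP: in eight of ten or more of these steps the sum lay within 0.6 kcal/mol of the barrier at ωB97M-V/def2-TZVP; on a next step of the class allow for as much. Held against this step: the sum, 13.4 kcal/mol, lies 0.1 kcal/mol from the barrier at ωB97M-V/def2-TZVP, 13.5 kcal/mol: inside the allowance.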